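What happens to a barrier when you swap one group on a carbon that forms neither of the new bonds? Start with the chloro member, `Cl[C:2](=[CH2:6])[CH:1]=[O:5].C1C[CH:3]=[CH:8]O1>>Cl[C:2]1=[CH:1][O:5][C@H:3]2CCO[C@H:8]2[CH2:6]1`. Here `[CH2:6]=[C:2](Cl)[CH:1]=[O:5]` meets the five-membered ring `C1=COCC1`. Now put an ethyl group on C2 in place of the chloro group, and you have `C=C(C=O)CC` meeting the same ring. Nothing else in the pair differs.

Where does the changed group sit? Read the drawn reaction and you will find it on a reacting atom. Two bonds form, C6-C8 and O5-C3, and a new six-membered ring closes. C2-C1 rises to a double bond. C6-C2, C1-O5 and C8-C3 each drop to a single bond. C2 therefore takes part in the shift of bonds, and it stands next to C6, one end of the new carbon-carbon bond.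

Three questions are open for you. Does the barrier move at all? Do the new bonds stand differently at the transition state? Does the step end at a different energy?

Take the barrier. What follows is electronic energy at ωB97M-V/def2-TZVP on geometries from B3LYP-D3(BJ)/def2-SVP in the gas phase wherever nothing else is named, with each barrier counted from the separated molecules. The calculation finds that going from the ethyl member to the chloro member lowers the barrier in electronic energy above the separated molecules at ωB97M-V/def2-TZVP//B3LYP-D3(BJ)/def2-SVP in the gas phase by 3.9 kcal/mol, from 28.9 kcal/mol to 25.0 kcal/mol.

Now turn to the two transition states, one member at a time. The bond orders are of Wiberg's kind, in the IAO basis, at B3LYP-D3(BJ)/def2-SVP. The group sits on C2, and C2 is bonded to C6. The bond to ask about is therefore C6-C8, and then O5-C3, the bond at the far side of the ring. Which of these two has come further in the chloro member? C6-C8 is further along than O5-C3 at the transition state of the chloro member. And in the ethyl member? C6-C8 is further along than O5-C3 at the transition state of the ethyl member.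

How do the two members look when you set them side by side? The two members are about the same in the C6-C8 distance, the O5-C3 distance, the share of its change in bond order that C6-C8 has made and the share of its change in bond order that O5-C3 has made, all at the transition state. Where on the path does the saddle point lie? The transition state is early in both members.

Where does the step end? You reach `Cl[C:2]1=[CH:1][O:5][C@H:3]2CCO[C@H:8]2[CH2:6]1` from the chloro member and `CC[C:2]1=[CH:1][O:5][C@@H:3]2CCO[C@@H:8]2[CH2:6]1` from the ethyl member, and each product carries its group on C2, at one end of the double bond to C1. In the computed energies, the reaction energy in electronic energy between the separate, relaxed molecules of the two sides at ωB97M-V/def2-TZVP//B3LYP-D3(BJ)/def2-SVP in the gas phase for the ethyl member, -28.5 kcal/mol, is higher than that for the chloro member, -31.8 kcal/mol.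

What do the same structures give with the method that produced them? In the calculation, the barrier in electronic energy above the separated molecules at B3LYP-D3(BJ)/def2-SVP in the gas phase for the ethyl member, 21.2 kcal/mol, is higher than that for the chloro member, 17.3 kcal/mol.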